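In `C/[N:9]=[N+:3](\C)[N-:1]c1cccc(Cl)c1.C[C:5]#[CH:8]>>C[N:9]1[N:3](C)[N:1](c2cccc(Cl)c2)[CH:8]=[C:5]1C`, which bonds change, how high is the barrier, and what do I allow for on the next one?

Two bonds have to be made, N9-C5 and N1-C8, while N9-N3 drops to a single bond and C5-C8 goes from a triple to a double bond. As drawn, from left to right, this step is a 1,3-dipolar cycloaddition of an azimine to an alkyne.

Start with the azimine. Its backbone is a chain of three nitrogens, N9, N3 and N1. N9 carries a methyl group and is doubly bonded to N3. N3, the central atom, carries a second methyl group and the formal positive charge. N1 carries the formal negative charge and an aryl ring, a phenyl ring with a chlorine at the meta position. The two formal charges cancel, so the molecule is neutral overall. N9 and N1 are the ends of the chain, and each of them takes up one new bond; N3 takes up none and keeps its methyl group.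

The partner is propyne, a chain of three carbons. C8 is the terminal alkyne carbon and bears a hydrogen. C5 is the internal alkyne carbon and bears a methyl group. As drawn, the pairing is N9 with C5, the methyl-bearing nitrogen with the methyl-bearing carbon, and N1 with C8, the aryl-bearing nitrogen with the hydrogen-bearing carbon. At the saddle point the reacting atoms form a ring of five atoms.

The product is free of formal charges and holds a new five-membered ring of three nitrogens and two carbons, closed by N9-C5 and N1-C8.

Counted from the separated molecules: electronic energies, gas phase, geometries from B3LYP-D3(BJ)/def2-SVP throughout. The barrier of this step: 14.5 kcal/mol at B3LYP-D3(BJ)/def2-SVP; 18.2 kcal/mol at B3LYP-D3(BJ)/def2-TZVP; the move, +3.7 kcal/mol. Among the 255 steps of its class computed alike the median move is +5.2 kcal/mol; between +3.7 kcal/mol and +6.3 kcal/mol lie eight of ten: this step lies at the lower edge of that span. Add the class's median to a barrier at B3LYP-D3(BJ)/def2-SVP: in eight of ten or more of these steps the sum lay within 1.5 kcal/mol of the barrier at B3LYP-D3(BJ)/def2-TZVP; on a next step of the class allow for as much. For this step the sum is 19.7 kcal/mol and the barrier at B3LYP-D3(BJ)/def2-TZVP 18.2 kcal/mol: 1.5 kcal/mol apart, within the allowance.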